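`COC[N:3]=[N+:6]=[N-:9].Fc1ccccc1[C:8]#[CH:5]>>COC[n:3]1[n:6][n:9][c:8](-c2ccccc2F)[cH:5]1`

`C=C[N:3]=[N+:6]=[N-:9].Fc1ccccc1[C:8]#[CH:5]>>C=C[n:3]1[n:6][n:9][c:8](-c2ccccc2F)[cH:5]1`

As drawn, from left to right, either reaction is a 1,3-dipolar cycloaddition of an azide to an alkyne.

Both reactions use the same alkyne and the same three-nitrogen chain. The alkyne is a plain terminal one on a fluorinated benzene ring: its end carbon C5 carries a hydrogen, its inner carbon C8 carries the benzene ring, and a fluorine sits on the ring position next to the one holding C8. In the methoxymethyl member and in the vinyl member alike, the other molecule is an organic azide, a chain of N3, N6 and N9 with a formal plus charge on N6 and a formal minus charge on N9.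

Two bonds form in each reaction: N3-C5 and N9-C8. No bond breaks. As drawn, C5-C8 is a triple bond and N6-N9 a double bond in the starting molecules, and both stand as bonds of the ring in the product.

The one change is the group on N3, an atom that gains a bond. In the methoxymethyl member that group is a methylene carbon joined to N3 and, on its other side, to an oxygen that carries a methyl group. In the vinyl member it is a carbon-carbon double bond, with one of its two carbons joined to N3.

Each product holds a five-membered triazole ring. The ring runs N3, N6, N9, C8, C5 and back to N3. N3 keeps the group that differs, C8 keeps the fluorinated benzene ring, and C5 keeps its hydrogen.

The geometries come from the gas phase for both media; electronic energy and the level B3LYP-D3(BJ)/def2-SVP hold for every barrier here; two barriers that lie 1.0 kcal/mol or less apart count as too close to call; a barrier means, for both members, the height above the separated molecules. For the methoxymethyl member the barrier in the gas phase is 13.8 kcal/mol, for the vinyl member it is 15.5 kcal/mol; the methoxymethyl member's is the lower by 1.7 kcal/mol. The methoxymethyl member's barrier stands at 14.7 kcal/mol and the vinyl member's at 16.2 kcal/mol in a conductor-like polarizable continuum model of toluene; between the two lies a gap of 1.5 kcal/mol, the methoxymethyl member being the lower. From the gas phase to the conductor-like model of toluene the methoxymethyl member's barrier moves by +0.9 kcal/mol and the vinyl member's by +0.7 kcal/mol; with its sign, as the vinyl member's barrier less the methoxymethyl member's, the gap reads +1.7 kcal/mol and then +1.5 kcal/mol: a move of 0.2 kcal/mol. For the 420 pairs counted in this class, which 327 reactions make up, 1.2 kcal/mol is the median size of a barrier's move and 0.2 kcal/mol that of a gap's; eight of ten gaps move by 0.5 kcal/mol or less; the order that is called in the gas phase, in 226 pairs, stands in the conductor-like model of toluene in 201, is turned round in none and is too close to call in 25; this pair is among those counted. Where a further pair of the class comes in, the gap in the conductor-like model of toluene is usually found within 0.5 kcal/mol of the gap in the gas phase; a single barrier is another matter: its median move, 1.2 kcal/mol, is at least twice the gap's, 0.2 kcal/mol; what is counted is how the change of medium carries through a pair, not the error of the continuum model. Worked on this pair: a move of 0.2 kcal/mol, within the 0.5 kcal/mol that eight of ten keep; the methoxymethyl member has the lower barrier in the gas phase and in the conductor-like model of toluene alike: the order holds.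

How often such an estimate holds was counted on some computed cases of the class; for further cases it may hold less often.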